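In `O=C1CC[N+:7](=[CH2:2])[N-:8]1.N#CC[CH:1]=[CH2:5]>>N#CC[C@@H:1]1[N:8]2C(=O)CC[N:7]2[CH2:2][CH2:5]1`, the bonds to be made are C2-C5 and N8-C1, and C2-N7 and C5-C1 each drop to a single bond. As drawn, from left to right, this step is a 1,3-dipolar cycloaddition of an azomethine imine to an alkene. The azomethine imine `[CH2:2]=[N+:7]1CCC(=O)[N-:8]1` is a five-membered ring of N7, N8, a carbonyl carbon and two methylene carbons. N7 bears the positive formal charge and a double bond to C2, a methylene carbon outside the ring. N8 bears the negative formal charge and is bonded to N7 and to the carbonyl carbon. The alkene `[CH2:5]=[CH:1]CC#N` has a terminal methylene carbon, C5, double-bonded to C1, and C1 carries one hydrogen and a cyanomethyl group. In the product `N#CC[C@H:1]1[CH2:5][CH2:2][N:7]2CCC(=O)[N:8]12`, N7 and N8 carry no formal charge. A new five-membered ring of N7, C2, C5, C1 and N8 is fused to the original ring at N7 and N8, and C1 is a stereocentre bearing the cyanomethyl group. No structure was relaxed in a solvent model: each such model acts on the gas-phase geometries as they are; each barrier stands above the separated molecules; the level is B3LYP-D3(BJ)/def2-SVP throughout, and the kind of energy is electronic. From a conductor-like polarizable continuum model of acetonitrile to the SMD (solvation model based on density) continuum model of acetonitrile this step's barrier goes from 6.0 kcal/mol to 5.2 kcal/mol; the shift with the change of model is -0.8 kcal/mol. Among the steps counted for the class, 247 in all, the median of the shifts is -0.7 kcal/mol, and -1.2 kcal/mol to -0.4 kcal/mol is the span of eight in ten; this step belongs to those counted and lies within that span. With a further step of the class in view, the barrier in the SMD model of acetonitrile is estimated as the one in the conductor-like model of acetonitrile less 0.7 kcal/mol, the margin being 0.5 kcal/mol, the span's greatest distance from the median; the margin speaks of the shift alone and leaves open whether either model is right; at 0.5 kcal/mol the margin is over half of the median's 0.7 kcal/mol: the rule says which way the barrier shifts rather than how far. This step's barrier by the rule is 6.0 kcal/mol less 0.7 kcal/mol, which is 5.3 kcal/mol; in the SMD model of acetonitrile the calculation finds 5.2 kcal/mol; the two lie 0.1 kcal/mol apart, inside the margin; the barrier in the conductor-like model of acetonitrile, left as it is, lies 0.8 kcal/mol from the value computed in the SMD model of acetonitrile.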